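`CC(C)(C)Oc1ccc(-[c:1]2[n:5][s:9][c:4](=O)[o:6]2)s1`

I look at the drawing first. C1 carries a thienyl ring, and that ring bears a tert-butoxy group. C1 also sits in a five-membered ring with N5, S9, C4 and O6. C4 carries the carbonyl oxygen and is bonded to S9 and O6. Here is the step as drawn: `CC(C)(C)Oc1ccc(-[c:1]2[n:5][s:9][c:4](=O)[o:6]2)s1>>CC(C)(C)Oc1ccc([C:1]#[N+:5][S-:9])s1.O=[C:4]=[O:6]`. As drawn, from left to right, this step is a loss of carbon dioxide from a 1,3,4-oxathiazol-2-one to a nitrile sulfide. Two bonds break: C1-O6 and S9-C4. On the right, C1-N5 is drawn as a triple bond, and C4-O6 is a double bond of carbon dioxide.

Now, what would one expect from these structures? The forecaster reasoned that both bonds would break in one event. It expected two sigma bonds to stretch substantially before the new pi bonds developed. The forecaster thought the barrier should need heating. It expected the thienyl group to conjugate with the forming triple bond and to lower the barrier slightly. The forecaster judged that the nitrile sulfide would remain a reactive, high-energy species. It reasoned that losing the ring and two sigma bonds would cost more than carbon dioxide returned. The forecaster concluded that the reaction would be moderately uphill in electronic energy.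

I need a number for the climb. What follows is electronic energy at ωB97M-V/def2-TZVP on geometries from B3LYP-D3(BJ)/def2-SVP in the gas phase wherever nothing else is named, with each barrier counted from the reactant at its lowest located minimum. The saddle point stands at a 40.6 kcal/mol barrier in electronic energy above the reactant at its lowest located minimum at ωB97M-V/def2-TZVP//B3LYP-D3(BJ)/def2-SVP in the gas phase. The blind forecast of 31.0 kcal/mol for the barrier in electronic energy above the reactant at its lowest located minimum at ωB97M-V/def2-TZVP//B3LYP-D3(BJ)/def2-SVP in the gas phase came out 9.6 kcal/mol too low.

I take the kinds of energy one at a time. Zero-point energy is the vibrational energy that a molecule keeps even in its lowest vibrational state. With that term included, I have a 38.4 kcal/mol barrier in electronic energy with zero-point energy above the reactant at its lowest located minimum at ωB97M-V/def2-TZVP//B3LYP-D3(BJ)/def2-SVP in the gas phase. Next I turn to enthalpy, which gives a 39.0 kcal/mol barrier in enthalpy above the reactant at its lowest located minimum at ωB97M-V/def2-TZVP//B3LYP-D3(BJ)/def2-SVP in the gas phase. Free energy comes next, and I find a 37.1 kcal/mol barrier in free energy (harmonic, 1 atm) above the reactant at its lowest located minimum at ωB97M-V/def2-TZVP//B3LYP-D3(BJ)/def2-SVP in the gas phase. Now I treat the low modes differently and read a 37.6 kcal/mol barrier in free energy (low modes after Grimme, 1 atm) above the reactant at its lowest located minimum at ωB97M-V/def2-TZVP//B3LYP-D3(BJ)/def2-SVP in the gas phase. Then I switch the standard state. The harmonic treatment gives a 37.1 kcal/mol barrier in free energy (harmonic, 1 M) above the reactant at its lowest located minimum at ωB97M-V/def2-TZVP//B3LYP-D3(BJ)/def2-SVP in the gas phase. The treatment of the low modes gives a 37.6 kcal/mol barrier in free energy (low modes after Grimme, 1 M) above the reactant at its lowest located minimum at ωB97M-V/def2-TZVP//B3LYP-D3(BJ)/def2-SVP in the gas phase.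

One question remains about the count: where does it start? Going back to the bare electronic energy and starting from the end of the path itself, I get a 40.6 kcal/mol barrier in electronic energy above the minimum at the reactant end of the path at ωB97M-V/def2-TZVP//B3LYP-D3(BJ)/def2-SVP in the gas phase.

Now I follow the step to where it leads. I get a reaction energy of 22.0 kcal/mol in electronic energy between the separate, relaxed molecules of the two sides at ωB97M-V/def2-TZVP//B3LYP-D3(BJ)/def2-SVP in the gas phase. The blind forecast of 13.0 kcal/mol for the reaction energy in electronic energy between the separate, relaxed molecules of the two sides at ωB97M-V/def2-TZVP//B3LYP-D3(BJ)/def2-SVP in the gas phase came out 9.0 kcal/mol too low. I find a reaction energy of 17.7 kcal/mol in electronic energy between the minima at the two ends of the path at ωB97M-V/def2-TZVP//B3LYP-D3(BJ)/def2-SVP in the gas phase. I note a reaction energy of 7.9 kcal/mol in electronic energy between the minima at the two ends of the path at B3LYP-D3(BJ)/def2-SVP in the gas phase.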